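What does exchanging the fluoro side chain of the aldehyde for a difluoromethyl side chain do to the barrier and the transition state of its cycloaddition to a diene?

The diene `COC/[CH:1]=[CH:7]/[CH:4]=[CH:3]/C` carries a methoxymethyl group on C1 and a methyl group on C3, and its chain runs C1, C7, C4, C3. Its partner in the fluoro member is `FC[CH:5]=[O:2]`, with a fluoromethyl group on the carbonyl carbon C5. In the difluoromethyl member the partner is `FC(F)C[CH:5]=[O:2]`, where a methylene group on C5 bears the difluoromethyl group. The change therefore lies in the side chain of C5, an atom that gains a bond: the fluorine-bearing carbon is bonded to C5 in the fluoro member, and in the difluoromethyl member a methylene group stands between it and C5.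

C1-C5 forms and C3-O2 forms, so a six-membered ring closes through C1, C7, C4, C3, O2 and C5. C7-C4 rises to a double bond, while C1-C7, C4-C3 and C5-O2 each drop to a single bond. The products are `COC[C@H]1C=C[C@@H](C)O[C@H]1CF` and `COC[C@@H]1C=C[C@H](C)O[C@@H]1CC(F)F`.

The forecaster expected an inductive effect from the fluorines. It reasoned that two fluorines would pull more electron density from C5 than one. That should make C5 more electrophilic and the C1-C5 bond easier to form. The forecaster reasoned that the saturated carbon would weaken the pull, so the gap between the members should stay in check. It expected the difluoromethyl member to have the lower barrier.

The setting, unless another is named: electronic energy, ωB97M-V/def2-TZVP//B3LYP-D3(BJ)/def2-SVP, the gas phase, with a barrier measured from the separated molecules. The blind forecast that the difluoromethyl member would have the lower barrier does not hold: the barrier in electronic energy above the separated molecules at ωB97M-V/def2-TZVP//B3LYP-D3(BJ)/def2-SVP in the gas phase for the fluoro member, 19.1 kcal/mol, is lower than that for the difluoromethyl member, 20.6 kcal/mol. On the size of the gap, the blind forecast of 1.0 kcal/mol for the gap by which the difluoromethyl member would lie below the other, both barriers taken in electronic energy above the separated molecules at ωB97M-V/def2-TZVP//B3LYP-D3(BJ)/def2-SVP in the gas phase, came out 2.5 kcal/mol too large. Going from the fluoro member to the difluoromethyl member, the barrier in electronic energy above the separated molecules at ωB97M-V/def2-TZVP//B3LYP-D3(BJ)/def2-SVP in the gas phase of the difluoromethyl member lies 1.5 kcal/mol above that of the fluoro member.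

Now the transition states, one at a time. By bond order is meant the Wiberg bond order in the IAO basis, by charge the IAO charge, at B3LYP-D3(BJ)/def2-SVP. The group was changed at C5. The bonds to ask about are C1-C5 and then C3-O2. At the transition state of the difluoromethyl member, C1-C5 is further along than C3-O2. The oxygen end of the new carbon-oxygen bond comes next, and the two transition states show -0.47 e on O2 at the transition state of the fluoro member and -0.49 e on O2 at the transition state of the difluoromethyl member. For the remaining atoms and the balance of the forming bonds, the two members are about the same in the mean share of their change in bond order that the two forming bonds have made, the charge on C1, the charge on C3, the charge on C5 and the synchronicity, all at the transition state. On the position of the saddle point along the path, the transition state is central in both members.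

At the end of the step, the reaction energy in electronic energy between the separate, relaxed molecules of the two sides at ωB97M-V/def2-TZVP//B3LYP-D3(BJ)/def2-SVP in the gas phase for the fluoro member, -31.8 kcal/mol, and that for the difluoromethyl member, -31.8 kcal/mol, are about the same. At the level of the geometries, the barrier in electronic energy above the separated molecules at B3LYP-D3(BJ)/def2-SVP in the gas phase for the fluoro member, 13.3 kcal/mol, and that for the difluoromethyl member, 13.9 kcal/mol, are about the same.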